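`FC(F)(F)[C:5]#[N+:1][O-:6].Clc1cccc([C:4]#[N:7])c1`

Two new bonds, C5-N7 and O6-C4, have to be made in `FC(F)(F)[C:5]#[N+:1][O-:6].Clc1cccc([C:4]#[N:7])c1>>FC(F)(F)[c:5]1[n:1][o:6][c:4](-c2cccc(Cl)c2)[n:7]1`. Nothing drawn on the left has to be broken outright: C5-N1 and N7-C4 are triple bonds on the left and double bonds in the ring on the right, and O6 stays attached to N1. C5 carries the trifluoromethyl group on both sides, and C4 carries the chlorophenyl ring. On the left, N1 bears a formal positive charge and O6 a formal negative charge, while the product has no formal charges. Joining C5 to N7 and O6 to C4 closes a ring of five atoms, running C5, N1, O6, C4, N7. The step drawn here, read from left to right, is a 1,3-dipolar cycloaddition of a nitrile oxide to a cyano group.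

The saddle point and the minima on both sides were optimised at B3LYP-D3(BJ)/def2-SVP, and each further level below is a single point on those geometries. How high is the barrier at each level, and how far does it differ from the value at the geometry's own level? What does each level give for the reaction energy? In what follows, unless the sentence names something else, read every energy as electronic energy at B3LYP-D3(BJ)/def2-SVP in the gas phase and every barrier as measured from the separated molecules.

The geometry's own level comes first, and the calculation gives a barrier of 9.8 kcal/mol in electronic energy above the separated molecules at B3LYP-D3(BJ)/def2-SVP in the gas phase. The full step from the two reactants to the ring product comes with a -60.7 kcal/mol reaction energy in electronic energy between the separate, relaxed molecules of the two sides at B3LYP-D3(BJ)/def2-SVP in the gas phase. Single points on those structures begin with a barrier of 14.1 kcal/mol in electronic energy above the separated molecules at M06-2X/6-311+G(d,p)//B3LYP-D3(BJ)/def2-SVP in the gas phase. For the full step, the same single points give a -64.0 kcal/mol reaction energy in electronic energy between the separate, relaxed molecules of the two sides at M06-2X/6-311+G(d,p)//B3LYP-D3(BJ)/def2-SVP in the gas phase. From B3LYP-D3(BJ)/def2-SVP to M06-2X/6-311+G(d,p)//B3LYP-D3(BJ)/def2-SVP the barrier, counted from the separated molecules, rises by 4.3 kcal/mol; both barriers are in electronic energy in the gas phase.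

Two further levels remain, ωB97M-V/def2-TZVP and ωB97X-D/def2-SVP, taken in that order. The former yields a barrier of 13.6 kcal/mol in electronic energy above the separated molecules at ωB97M-V/def2-TZVP//B3LYP-D3(BJ)/def2-SVP in the gas phase. The step as a whole then comes with a -65.3 kcal/mol reaction energy in electronic energy between the separate, relaxed molecules of the two sides at ωB97M-V/def2-TZVP//B3LYP-D3(BJ)/def2-SVP in the gas phase. From B3LYP-D3(BJ)/def2-SVP to ωB97M-V/def2-TZVP//B3LYP-D3(BJ)/def2-SVP the barrier, counted from the separated molecules, rises by 3.8 kcal/mol; both barriers are in electronic energy in the gas phase. The remaining single point yields a barrier of 13.3 kcal/mol in electronic energy above the separated molecules at ωB97X-D/def2-SVP//B3LYP-D3(BJ)/def2-SVP in the gas phase. Its value for the whole step is a -67.4 kcal/mol reaction energy in electronic energy between the separate, relaxed molecules of the two sides at ωB97X-D/def2-SVP//B3LYP-D3(BJ)/def2-SVP in the gas phase. From B3LYP-D3(BJ)/def2-SVP to ωB97X-D/def2-SVP//B3LYP-D3(BJ)/def2-SVP the barrier, counted from the separated molecules, rises by 3.5 kcal/mol; both barriers are in electronic energy in the gas phase.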